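In the reactant `N/[C:5]([C:8](=[O:2])[OH:1])=[CH:6]/O`, C5 carries three groups: an amino group, the carboxylic acid carbon C8, and the double bond to C6. C6 in turn bears a hydrogen and a hydroxyl group. The acid carbon C8 holds the carbonyl oxygen O2 and the hydroxyl oxygen O1. In the product `N[C:5](=[C:8]=[O:2])[CH:6](O)[OH:1]`, the hydroxyl group of O1 has left the acid carbon and sits on C6, which now carries two hydroxyl groups.

The bond changes can be read directly from the two drawings. C6-O1 forms and C8-O1 breaks, while C5-C6 drops to a single bond and C8-C5 rises to a double bond. What remains at C8 is a carbon doubly bonded to both C5 and O2. At the saddle point, four of the labelled atoms make up a ring, namely O1, C8, C5 and C6. O2 stands outside that ring, attached to C8.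

The saddle point and the minima on either side of it were optimised at B3LYP-D3(BJ)/def2-SVP; every other level discussed below is a single point on those geometries. Two questions are then open. How high is the barrier for moving a hydroxyl group across this four-membered arrangement? And how does the number differ among the levels applied to this one saddle point? A convention is needed for the energies: unless something else is named, an energy here is an electronic energy at B3LYP-D3(BJ)/def2-SVP in the gas phase, and a barrier is counted from the minimum at the reactant end of the path.

For the climb itself, the calculation gives a 64.6 kcal/mol barrier in electronic energy above the minimum at the reactant end of the path at B3LYP-D3(BJ)/def2-SVP in the gas phase. The product end of the path is reached with a 34.9 kcal/mol reaction energy in electronic energy between the minima at the two ends of the path at B3LYP-D3(BJ)/def2-SVP in the gas phase.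

The nearest relative by name is the same level stripped of its dispersion correction. Here the single points yield a 64.5 kcal/mol barrier in electronic energy above the minimum at the reactant end of the path at B3LYP/def2-SVP//B3LYP-D3(BJ)/def2-SVP in the gas phase, alongside a 34.5 kcal/mol reaction energy in electronic energy between the minima at the two ends of the path at B3LYP/def2-SVP//B3LYP-D3(BJ)/def2-SVP in the gas phase. On the role of that correction, at B3LYP-D3(BJ)/def2-SVP, in electronic energy, the D3(BJ) dispersion term moves the barrier, counted from the minimum at the reactant end of the path, by 0.1 kcal/mol, which counts as about the same.

The two remaining levels both use another basis set. With the first of them the computed result is a 65.7 kcal/mol barrier in electronic energy above the minimum at the reactant end of the path at M06-2X/def2-TZVP//B3LYP-D3(BJ)/def2-SVP in the gas phase, and the ends of the path are separated by a 30.1 kcal/mol reaction energy in electronic energy between the minima at the two ends of the path at M06-2X/def2-TZVP//B3LYP-D3(BJ)/def2-SVP in the gas phase. Set against the geometry's own level, in electronic energy in the gas phase, the change from B3LYP-D3(BJ)/def2-SVP to M06-2X/def2-TZVP//B3LYP-D3(BJ)/def2-SVP raises the barrier, counted from the minimum at the reactant end of the path, by 1.1 kcal/mol.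

The last level in the series returns a 62.5 kcal/mol barrier in electronic energy above the minimum at the reactant end of the path at ωB97M-V/def2-TZVP//B3LYP-D3(BJ)/def2-SVP in the gas phase, with a 30.4 kcal/mol reaction energy in electronic energy between the minima at the two ends of the path at ωB97M-V/def2-TZVP//B3LYP-D3(BJ)/def2-SVP in the gas phase. For this comparison, in electronic energy in the gas phase, the change from B3LYP-D3(BJ)/def2-SVP to ωB97M-V/def2-TZVP//B3LYP-D3(BJ)/def2-SVP lowers the barrier, counted from the minimum at the reactant end of the path, by 2.1 kcal/mol.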